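Start by looking at what sits around the reacting atoms. In the ring partner, `CO[C:4]1=[CH:6]CC[C:5]1=[O:2]`, C5 carries the carbonyl oxygen O2. C4, right next to it, carries a methoxy group, and C6 is joined to C4 by the ring double bond and bears one hydrogen. The other partner, `[CH2:10]=[CH:1][O-:9]`, has a methylene end, C10, doubly bonded to C1, and C1 bears O9 with the negative charge.

Now take the step as drawn: `[CH2:10]=[CH:1][O-:9].CO[C:4]1=[CH:6]CC[C:5]1=[O:2]>>CO[C:4]1=[C:5]([O-:2])CC[C@@H:6]1[CH2:10][CH:1]=[O:9]`. What changes? C10-C6 forms. C6-C4 drops to a single bond, C4-C5 rises to a double bond and C5-O2 drops to a single bond. On the other partner, C10-C1 drops to a single bond and C1-O9 rises to a double bond. The formal charge now stands on O2. As drawn, from left to right, this step is a Michael addition of an enolate or phenolate through carbon.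

What would you predict from the structures alone? The forecaster reasoned that this anion would be a strong, reactive carbon nucleophile with its charge shared by just one carbon and one oxygen. It expected the methoxy group on C4 to push electron density toward C6, which should blunt that carbon and raise the barrier. It thought a polar medium would solvate the separated anion well, and that spreading the charge in the transition state would cost some of that solvation.

For the whole step, the forecaster reasoned that gaining a carbon-carbon sigma bond for a carbon-carbon pi bond would pay. It mistakenly expected the new ketone enolate to be more delocalised than the aldehyde enolate that is consumed, though each shares its charge between just one carbon and one oxygen. Against this, it expected the lost enone conjugation and the methoxy group on C4 to cost something. The forecaster concluded that the step should be exothermic.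

So how high is the climb? Unless something else is named, an energy here is an electronic energy at ωB97M-V/def2-TZVP on geometries from B3LYP-D3(BJ)/ma-def2-SVP (with p functions on hydrogen) in a conductor-like polarizable continuum model of dimethyl sulfoxide, and a barrier is counted from the separated molecules; the geometries were optimised in that medium too. In the calculation the saddle point carries a barrier of 12.3 kcal/mol in electronic energy above the separated molecules at ωB97M-V/def2-TZVP//B3LYP-D3(BJ)/ma-def2-SVP (with p functions on hydrogen) in a conductor-like polarizable continuum model of dimethyl sulfoxide. The blind forecast of 14.0 kcal/mol for the barrier in electronic energy above the separated molecules at ωB97M-V/def2-TZVP//B3LYP-D3(BJ)/ma-def2-SVP (with p functions on hydrogen) in a conductor-like polarizable continuum model of dimethyl sulfoxide came out 1.7 kcal/mol too high, which counts as a hit.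

Keep the same geometries and change the level: what becomes of that number? The barrier in electronic energy above the separated molecules in a conductor-like polarizable continuum model of dimethyl sulfoxide, always with the saddle point and the minima on both sides as optimised at B3LYP-D3(BJ)/ma-def2-SVP (with p functions on hydrogen), comes to 7.2 kcal/mol at B3LYP-D3(BJ)/ma-def2-SVP (with p functions on hydrogen), 11.2 kcal/mol at M06-2X/def2-TZVP, 12.4 kcal/mol at ωB97X-D/def2-TZVP and 12.3 kcal/mol at ωB97M-V/def2-TZVP.

And what does the medium do? For the medium of the geometry itself, going from the gas phase to a conductor-like polarizable continuum model of dimethyl sulfoxide at B3LYP-D3(BJ)/ma-def2-SVP (with p functions on hydrogen), both on the geometries optimised in a conductor-like polarizable continuum model of dimethyl sulfoxide, in electronic energy, raises the barrier, counted from the separated molecules, by 20.7 kcal/mol. Next, going from the gas phase to a conductor-like polarizable continuum model of dichloromethane at B3LYP-D3(BJ)/ma-def2-SVP (with p functions on hydrogen), both on the geometries optimised in a conductor-like polarizable continuum model of dimethyl sulfoxide, in electronic energy, raises the barrier, counted from the separated molecules, by 18.6 kcal/mol. Finally, going from the gas phase to a conductor-like polarizable continuum model of water at B3LYP-D3(BJ)/ma-def2-SVP (with p functions on hydrogen), both on the geometries optimised in a conductor-like polarizable continuum model of dimethyl sulfoxide, in electronic energy, raises the barrier, counted from the separated molecules, by 20.9 kcal/mol.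

Where does the step lead? The path ends with a reaction energy in electronic energy between the minima at the two ends of the path at ωB97M-V/def2-TZVP//B3LYP-D3(BJ)/ma-def2-SVP (with p functions on hydrogen) in a conductor-like polarizable continuum model of dimethyl sulfoxide that comes to -9.9 kcal/mol. The same path carries a reaction energy in electronic energy between the minima at the two ends of the path at B3LYP-D3(BJ)/ma-def2-SVP (with p functions on hydrogen) in a conductor-like polarizable continuum model of dimethyl sulfoxide that comes to -9.1 kcal/mol. The two sides show a reaction energy in electronic energy between the separate, relaxed molecules of the two sides at ωB97M-V/def2-TZVP//B3LYP-D3(BJ)/ma-def2-SVP (with p functions on hydrogen) in a conductor-like polarizable continuum model of dimethyl sulfoxide that comes to -9.2 kcal/mol. The blind forecast of -8.0 kcal/mol for the reaction energy in electronic energy between the separate, relaxed molecules of the two sides at ωB97M-V/def2-TZVP//B3LYP-D3(BJ)/ma-def2-SVP (with p functions on hydrogen) in a conductor-like polarizable continuum model of dimethyl sulfoxide came out 1.2 kcal/mol too high, which counts as a hit.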